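`Cl[C:4]#[N+:3][O-:6].CC(C)(Br)[CH:2]=[O:7]`

Notes on this step, structures first. Chlorine sits directly on C4, and C4 is triple-bonded to N3, which carries O6; the formal charges are plus on N3 and minus on O6. The partner is an aldehyde: C2 carries one hydrogen and a double bond to O7, and its remaining neighbour is a carbon bearing bromine and two methyl groups. So bromine stands one atom away from C2.

The reaction as drawn: `Cl[C:4]#[N+:3][O-:6].CC(C)(Br)[CH:2]=[O:7]>>CC(C)(Br)[C@H:2]1[O:6][N:3]=[C:4](Cl)[O:7]1`

As drawn, from left to right, this step is a 1,3-dipolar cycloaddition of a nitrile oxide to a carbonyl group.

Two bonds form, C4-O7 and O6-C2, and they close a five-membered ring made of C2, O6, N3, C4 and O7. O7-C2 drops to a single bond. C4-N3 is drawn triple on the left and double on the right. Chlorine stays on C4, and the carbon with the bromine stays on C2. The product carries no formal charges.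

Two things are open. How high is the saddle point between these two molecules and this ring? And when the same geometries are evaluated at other levels, what happens to that number, and in which direction does each level move it?

The convention for these notes: unless the sentence names something else, read every energy as electronic energy at ωB97M-V/def2-TZVP on geometries from B3LYP-D3(BJ)/def2-SVP in the gas phase and every barrier as measured from the separated molecules.

For this saddle point, the calculation arrives at a barrier of 7.9 kcal/mol above the separated molecules, in electronic energy at ωB97M-V/def2-TZVP//B3LYP-D3(BJ)/def2-SVP in the gas phase.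

Now the same structures across the levels, side by side: the barrier in electronic energy above the separated molecules in the gas phase, always with the saddle point and the minima on both sides as optimised at B3LYP-D3(BJ)/def2-SVP, comes to 5.4 kcal/mol at B3LYP-D3(BJ)/def2-SVP, 9.1 kcal/mol at B3LYP/6-31G(d), 3.1 kcal/mol at B3LYP-D3(BJ)/6-31G(d), 7.8 kcal/mol at B3LYP-D3(BJ)/def2-TZVP and 7.9 kcal/mol at ωB97M-V/def2-TZVP.

Three shifts are worth writing down separately, each taken against the level that produced the geometries.

To begin, set against B3LYP-D3(BJ)/def2-SVP, B3LYP/6-31G(d)//B3LYP-D3(BJ)/def2-SVP raises the barrier, counted from the separated molecules, by 3.7 kcal/mol; both barriers are in electronic energy in the gas phase.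

Next, set against B3LYP-D3(BJ)/def2-SVP, B3LYP-D3(BJ)/6-31G(d)//B3LYP-D3(BJ)/def2-SVP lowers the barrier, counted from the separated molecules, by 2.3 kcal/mol; both barriers are in electronic energy in the gas phase.

Then, set against B3LYP-D3(BJ)/def2-SVP, B3LYP-D3(BJ)/def2-TZVP//B3LYP-D3(BJ)/def2-SVP raises the barrier, counted from the separated molecules, by 2.4 kcal/mol; both barriers are in electronic energy in the gas phase.

That leaves the end of the path, the closed ring.

This step has a reaction energy that comes to -43.2 kcal/mol between the minima at the two ends of the path, in electronic energy at ωB97M-V/def2-TZVP//B3LYP-D3(BJ)/def2-SVP in the gas phase.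

The same path shows a reaction energy that comes to -32.7 kcal/mol between the minima at the two ends of the path, in electronic energy at B3LYP-D3(BJ)/def2-SVP in the gas phase.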